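Start with what is drawn: `CC(=O)[CH:7]=[N+:3]=[N-:5].C1CC[C:9](=[S:1])C1>>CC(=O)[C@H:7]1[N:3]=[N:5][C:9]2(CCCC2)[S:1]1`. C7 carries one hydrogen and an acetyl group, so the carbonyl carbon of that group stands right next to a reacting atom. C7 is bonded to N3, and N3 to the end nitrogen N5. N3 is drawn with a positive formal charge and N5 with a negative one. On the other side, S1 is double-bonded to C9, and C9 carries two methylene groups of a saturated carbon ring.

As drawn, from left to right, this step is a 1,3-dipolar cycloaddition of a diazo compound to a thiocarbonyl group.

Partner A is `CC(=O)[CH:7]=[N+:3]=[N-:5]`, which bears N3, N5 and C7, and partner B is `[S:1]=[C:9]1CCCC1`, which bears S1 and C9.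

Two bonds form, C7-S1 and N5-C9, and they close a new ring of five atoms: C7, N3, N5, C9 and S1. C7-N3 drops to a single bond, and S1-C9 drops to a single bond. Several things stay open from the drawing alone. Do the two new bonds grow in step, or does one run ahead of the other? Which partner gives up electrons? What does it cost to bend each molecule into shape?

Begin with the saddle point, and with how long the new bonds are there. The optimised structure shows lengths of 2.41 Å for C7-S1 and 2.14 Å for N5-C9 at the transition state. The finished ring has C7-S1 at 1.84 Å at the product end of the path and N5-C9 at 1.48 Å.

How far has each bond come? By bond order is meant the Wiberg bond order in the IAO basis, by charge the IAO charge, at B3LYP-D3(BJ)/def2-SVP. On that count, the bond order of C7-S1 at the transition state, 0.36, and that of N5-C9, 0.38, are about the same. The bonds already present among the ring atoms show a C7-N3 bond order of 1.28 at the transition state, an S1-C9 bond order of 1.46 and an N3-N5 bond order of 2.25. The two forming bonds have made 38% of their change in bond order on average, and the transition state is early. Along the path C7-S1 and N5-C9 change together, and along the path the bonds change in one stage.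

Now the direction of electron flow between the two molecules. In the calculation, partner A has given up 0.08 e of charge at the transition state, and partner B has taken up 0.08 e of charge at the transition state.

How high is the climb? Unless something else is named, an energy here is a free energy (harmonic, 1 M) at ωB97M-V/def2-TZVP on geometries from B3LYP-D3(BJ)/def2-SVP in the gas phase, and a barrier is counted from the separated molecules. The calculation arrives at a 24.0 kcal/mol barrier in free energy (harmonic, 1 M) above the separated molecules at ωB97M-V/def2-TZVP//B3LYP-D3(BJ)/def2-SVP in the gas phase.

Next, the price of bending each molecule. The electronic distortion energy of partner B at B3LYP-D3(BJ)/def2-SVP in the gas phase, 7.3 kcal/mol, is smaller than that of partner A, 20.4 kcal/mol.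

Where does the step end? For the finished ring, the calculation has a reaction energy in free energy (harmonic, 1 M) between the separate, relaxed molecules of the two sides at ωB97M-V/def2-TZVP//B3LYP-D3(BJ)/def2-SVP in the gas phase that comes to -11.3 kcal/mol.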